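In `CC[C:6]#[C:4][CH2:3][O:8][S@@:5](C)=O>>CC[C:6](=[C:4]=[CH2:3])[S@:5](C)(=O)=[O:8]`, the reacting atoms at the saddle point form a ring of five atoms: C6, C4, C3, O8 and S5. What has to be known before any number is allowed in? The drawing comes to begin with, and it is the one thing nobody has to take on trust. The step drawn here, read from left to right, is a [2,3] rearrangement of a propargyl sulfinate to an allenyl sulfone. Read off the two sides, C6-S5 forms and C3-O8 breaks. C4-C3 rises to a double bond, and so does O8-S5. C6-C4 is drawn triple on the left and double on the right. The ethyl group stays on C6, and S5 keeps its methyl group and its second oxygen.

Where does the saddle point itself come from? It was optimised at B3LYP-D3(BJ)/def2-SVP, as were the minima on both sides, and each other level here is a single point on those geometries. Three questions stay open. What does going to another level do to the barrier? How high is that barrier at each level? And does the reaction energy keep its sign from level to level?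

What follows is electronic energy at B3LYP-D3(BJ)/def2-SVP in the gas phase, with each barrier counted from the reactant at its lowest located minimum, wherever nothing else is named. The shifts come before the barriers. Set against B3LYP-D3(BJ)/def2-SVP, B3LYP/6-31G(d)//B3LYP-D3(BJ)/def2-SVP moves the barrier, counted from the reactant at its lowest located minimum, by 0.8 kcal/mol: the two values count as about the same; both barriers are in electronic energy in the gas phase. What of the remaining single point? Set against B3LYP-D3(BJ)/def2-SVP, B3LYP-D3(BJ)/6-31G(d)//B3LYP-D3(BJ)/def2-SVP lowers the barrier, counted from the reactant at its lowest located minimum, by 3.4 kcal/mol; both barriers are in electronic energy in the gas phase.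

A shift is a difference, and a difference leaves the height itself open. How high does the saddle point stand? In the calculation, the barrier in electronic energy above the reactant at its lowest located minimum in the gas phase, always with the saddle point and the minima on both sides as optimised at B3LYP-D3(BJ)/def2-SVP, comes to 35.4 kcal/mol at B3LYP-D3(BJ)/def2-SVP, 34.6 kcal/mol at B3LYP/6-31G(d) and 32.0 kcal/mol at B3LYP-D3(BJ)/6-31G(d).

One thing remains to be checked: what separates the product from the reactant? The calculation arrives at a reaction energy of 0.6 kcal/mol at B3LYP-D3(BJ)/def2-SVP in the gas phase, in electronic energy, between the reactant and the product, each at its lowest located minimum. The next single point carries a reaction energy of -0.4 kcal/mol at B3LYP/6-31G(d)//B3LYP-D3(BJ)/def2-SVP in the gas phase, in electronic energy, between the reactant and the product, each at its lowest located minimum. The last of the three brings a reaction energy of -3.7 kcal/mol at B3LYP-D3(BJ)/6-31G(d)//B3LYP-D3(BJ)/def2-SVP in the gas phase, in electronic energy, between the reactant and the product, each at its lowest located minimum. Outside that comparison, ωB97M-V/def2-TZVP, which benchmarks usually find more accurate, gives this step a reaction energy of -11.3 kcal/mol on the same geometries.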